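What could the forecaster see, and what not? It saw the reactant `[H]/N=N/[N:4]1[O:1][CH:5]1N`, the product `[H]/N=N/[N:4]([O-:1])[CH:5]=[NH2+]` and the bonds that change. It saw no energy, no length and no charge from the calculation.

The drawn structures say this much. The reactant holds a ring of three atoms, N4, O1 and C5. C5 also bears an amino group, and N4 bears the chain of two further nitrogen atoms. C5-O1 breaks, and the ring is gone. In the product O1 stays on N4 with a formal negative charge, and the former amino nitrogen is drawn with a double bond to C5 and a formal positive charge.

The forecaster reasoned that the electron pair of the breaking bond would move onto O1. It reasoned that the lone pair of the amino nitrogen would come to the help of C5 as the bond stretches. That help should bring the cost of the stretching down, the forecaster argued. Against it the forecaster assumed a penalty for separating charge with no surroundings to take it up. From these two weights it guessed a barrier. The forecaster thought that the product would lie above the reactant, so that the transition state should look like the product. From that it inferred that the breaking bond would already be stretched a good way at the saddle point.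

What has to be known to begin with? The length of the one bond that breaks. The optimised structures have C5-O1 measuring 1.42 Å at the reactant end of the path and C5-O1 measuring 2.08 Å at the transition state. On this length, the forecast of 1.98 Å for C5-O1 is 0.10 Å shorter than the calculated value and counts as a hit.

A length alone does not tell how much bonding is left. A convention is needed here: the bond orders are of Wiberg's kind, in the IAO basis and the charges are IAO charges. The saddle point shows a C5-O1 bond order of 0.31 at the transition state and a C5-N4 bond order of 1.10. How far along is that? C5-O1 stands at 93% of its change in bond order. As for the course of the path, along the path the bonds change in one stage. Where does the electron pair go? On the oxygen the calculation finds a charge of -0.35 e on O1 at the reactant end of the path and a charge of -0.55 e on O1 at the transition state. Carbon carries a charge of 0.27 e on C5 at the reactant end of the path and a charge of 0.22 e on C5 at the transition state. That leads to the position of the saddle point: the blind forecast that the transition state would be late holds: the saddle point is late.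

Now the energies, which also need a convention: unless something else is named, an energy here is an electronic energy at B3LYP-D3(BJ)/def2-SVP in the gas phase, and a barrier is counted from the minimum at the reactant end of the path. Between the two ends of the path stands a reaction energy in electronic energy between the minima at the two ends of the path at B3LYP-D3(BJ)/def2-SVP in the gas phase that comes to -10.9 kcal/mol. At this level, the forecaster's guess that the product would lie above the reactant does not hold. How high is the climb, and does the answer depend on the functional? One functional with the bigger basis set returns a 32.2 kcal/mol barrier in electronic energy above the minimum at the reactant end of the path at M06-2X/def2-TZVP//B3LYP-D3(BJ)/def2-SVP in the gas phase. The other gives a 30.1 kcal/mol barrier in electronic energy above the minimum at the reactant end of the path at ωB97M-V/def2-TZVP//B3LYP-D3(BJ)/def2-SVP in the gas phase. On the level of the geometries themselves the step has a 23.6 kcal/mol barrier in electronic energy above the minimum at the reactant end of the path at B3LYP-D3(BJ)/def2-SVP in the gas phase. The blind forecast of 24.0 kcal/mol for the barrier in electronic energy above the minimum at the reactant end of the path at B3LYP-D3(BJ)/def2-SVP in the gas phase lies 0.4 kcal/mol over the calculated value and counts as a hit.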